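`C1CCC(/[CH:4]=[S+:1]/[O-:5])C1.C[C:6]#[C:7]Br`

C4-C7 and O5-C6 are the two bonds that have to form here, one at each end of the reacting atoms; C4-S1 drops to a single bond and C7-C6 drops to a double bond in the same step. The atoms C4, S1 and O5 belong to `C1CCC(/[CH:4]=[S+:1]/[O-:5])C1`. In this molecule C4 is doubly bonded to S1, S1 carries a formal positive charge, and O5, a terminal oxygen on S1, carries a formal negative charge. C4 bears one hydrogen and a cyclopentyl group, a saturated ring of five carbons joined through one of its ring carbons; as drawn, this group stands trans to O5 across the carbon-sulfur double bond. The atoms C6 and C7 belong to `C[C:6]#[C:7]Br`, a molecule of three carbons and one bromine. C6 and C7 are the two ends of the triple bond: C6 bears a methyl group and C7 bears the bromine atom. Neither of these two carbons carries a hydrogen. The product is `C[C:6]1=[C:7](Br)[C@@H:4](C2CCCC2)[S:1][O:5]1`, and every atom of both reactants ends up in it. Its new ring has five atoms, in the order C4, S1, O5, C6, C7 and back to C4, with sulfur and oxygen as neighbours and the other three members carbons. C6 and C7 share the one double bond of this ring. The methyl group ends up on C6, the ring carbon next to O5, and the bromine ends up on C7, the ring carbon next to C4. C4 keeps its hydrogen and its cyclopentyl group, stands between S1 and C7, and is a stereocentre, drawn with one configuration. The formal charges on S1 and O5 are absent from the product as drawn.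

As drawn, this reaction is a 1,3-dipolar cycloaddition of a sulfine (a thiocarbonyl oxide) to an alkyne; a card of that class is counted over 39 such reactions that we have computed ourselves, each with a path that joins its two ends; all of them pair a thiocarbonyl S-oxide with an internal alkyne, and vary in the group trans to the oxygen on the thiocarbonyl S-oxide's hydrogen-bearing carbon and in the group on the triple bond across from the methyl group. Energies are electronic energies at ωB97M-V/def2-TZVP//B3LYP-D3(BJ)/def2-SVP in the gas phase; a barrier counts from the separated molecules. From 17.9 kcal/mol to 24.1 kcal/mol run the middle eight tenths of the card's barriers; the median of all is 21.2 kcal/mol. As an estimate for a member left out, the median of the others has a mean absolute error of 2.0 kcal/mol; for 49% of the members it lies within two kcal/mol. For this reaction the estimate, the median of the other members, is 21.3 kcal/mol. The barrier from the calculation itself is 20.5 kcal/mol. Among the card's barriers this one lies inside the span that holds eight of ten. The estimate is 0.8 kcal/mol too high; this miss is smaller than the card's mean error, 2.0 kcal/mol. At the saddle point, for C4-C7 eight of ten of the card's reactions have 2.16 Å to 2.31 Å, the card estimates 2.28 Å, and the calculation gives 2.28 Å; for O5-C6 eight of ten of the card's reactions have 2.09 Å to 2.28 Å, the card estimates 2.20 Å, and the calculation gives 2.22 Å. As judged by how far its bonds have changed, the saddle point is early.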